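`C[C:7](C)(C(=O)C(F)(F)F)[C:9](=O)[N:4]=[N+:8]=[N-:2]>>C[C:7](C)(C(=O)C(F)(F)F)[N:4]=[C:9]=O.[N:8]#[N:2]`

`CC(=O)O[C:7](C)(C)[C:9](=O)[N:4]=[N+:8]=[N-:2]>>CC(=O)O[C:7](C)(C)[N:4]=[C:9]=O.[N:8]#[N:2]`

The two reactions shown share their class: either one, taken from left to right as drawn, is a Curtius rearrangement.

One group separates the two structures: the trifluoroacetyl member carries a trifluoroacetyl group on C7, the acetoxy member an acetoxy group there. The trifluoroacetyl group is tied to C7 through its ketone carbon, the acetoxy group through its single-bonded ester oxygen. On the left-hand side of either reaction stands one molecule, an acyl azide: C7 is bonded to the carbonyl carbon C9, C9 to N4, and the azide chain is N4, N8, N2. On the right-hand side stand two molecules: an isocyanate, with C7 on N4 and the chain N4, C9, oxygen, and dinitrogen, made of N8 and N2. The bond changes are the same in both members. New on the right: C7-N4, which forms. Gone from the left: C7-C9 and N4-N8, which both break. C9-N4 rises to a double bond, and N8-N2 rises to a triple bond. The changed group sits directly on C7, an atom whose bonds change, on both sides: on the left it is next to C9, on the right next to N4.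

Neither the kind of energy nor the medium changes: each number is an electronic reaction energy in the gas phase; the same structures, those optimised at B3LYP-D3(BJ)/def2-SVP, are used at both levels; reaction energies are ranked with their signs, the more negative being the lower, and not ranked at 1.0 kcal/mol or less apart; either member's reaction energy is a difference between the separate, relaxed molecules of the two sides: right-hand side less left-hand side.

The reaction energies at M06-2X/def2-TZVP are -53.2 kcal/mol (the trifluoroacetyl member) and -55.7 kcal/mol (the acetoxy member), so that the acetoxy member lies 2.5 kcal/mol lower.

The trifluoroacetyl member's reaction energy at ωB97M-V/def2-TZVP amounts to -53.8 kcal/mol, the acetoxy member's to -56.3 kcal/mol: the acetoxy member is lower in reaction energy by 2.5 kcal/mol.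

The difference, the acetoxy member's reaction energy less the trifluoroacetyl member's, is itself a reaction energy: that of a formal exchange, the acetoxy member's reaction run forwards and the trifluoroacetyl member's run backwards.

Between M06-2X/def2-TZVP and ωB97M-V/def2-TZVP the shifts in reaction energy are -0.6 kcal/mol for the trifluoroacetyl member, -0.6 kcal/mol for the acetoxy member: the difference stays at -2.5 kcal/mol, the same to the tenth.

The count for this class covers 297 pairs built from 203 reactions: the median shift of a reaction energy is 0.2 kcal/mol in size, the median change of a difference 0.1 kcal/mol; eight in ten differences change by 0.3 kcal/mol or less; of 143 pairs with a lower member at M06-2X/def2-TZVP, that member is still the lower at ωB97M-V/def2-TZVP in 138, the other one in none, and the call is too close in 5; this pair was itself counted for the class.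

If a pair is a new one of this class, take the difference at ωB97M-V/def2-TZVP to be its value at M06-2X/def2-TZVP: within 0.3 kcal/mol of that value eight times out of ten; the lower member stays the lower in 138 of 143 pairs that can be ranked; one reaction energy alone shifts by 0.2 kcal/mol in the median, at least double the 0.1 kcal/mol of a difference; what is measured is the change of level, not the error of either level.

The rule holds exactly here: the difference is the same to the tenth at both settings; the ranking is the same both times: the acetoxy member lies lower at M06-2X/def2-TZVP and at ωB97M-V/def2-TZVP.

How often such an estimate holds was counted on some computed cases of the class; for further cases it may hold less often.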